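The four-membered ring of `Fc1c(F)c(F)c([C@@H:4]2[CH2:8][C:2](c3ccccc3)=[N:5]2)c(F)c1F` holds C4, C8, C2 and N5. C4 carries a pentafluorophenyl group and a hydrogen, C8 is a methylene carbon, C2 carries a phenyl group, and N5 has no substituent and is doubly bonded to C2. C4 and C2 are each joined to both C8 and N5. The step as drawn is `Fc1c(F)c(F)c([C@@H:4]2[CH2:8][C:2](c3ccccc3)=[N:5]2)c(F)c1F>>Fc1c(F)c(F)c(/[CH:4]=[N:5]\[C:2](c2ccccc2)=[CH2:8])c(F)c1F`.

The step drawn here, read from left to right, is a four-electron ring opening of a 1-azetine.

The C8-C4 bond breaks, and the ring becomes an open chain. C8-C2 rises to a double bond, N5-C4 rises to a double bond, and C2-N5 drops to a single bond. The product `[CH2:8]=[C:2](/[N:5]=[CH:4]\c1c(F)c(F)c(F)c(F)c1F)c1ccccc1` keeps the pentafluorophenyl group on C4 and the phenyl group on C2, and C8 is now a terminal methylene end.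

How high is the saddle point between these two structures, and how many numbers can the word barrier stand for? What does each kind of energy place there, and from which starting point? Unless something else is named, an energy here is an electronic energy at ωB97M-V/def2-TZVP on geometries from B3LYP-D3(BJ)/def2-SVP in the gas phase, and a barrier is counted from the reactant at its lowest located minimum. In the calculation, the ring opening has a barrier of 40.7 kcal/mol in electronic energy above the reactant at its lowest located minimum at ωB97M-V/def2-TZVP//B3LYP-D3(BJ)/def2-SVP in the gas phase.

What does the zero-point term do to that number? With the vibrations included, the step comes out with a barrier of 38.6 kcal/mol in electronic energy with zero-point energy above the reactant at its lowest located minimum at ωB97M-V/def2-TZVP//B3LYP-D3(BJ)/def2-SVP in the gas phase. Going from electronic energy to electronic energy with zero-point energy at B3LYP-D3(BJ)/def2-SVP in the gas phase lowers the barrier, counted from the reactant at its lowest located minimum, by 2.1 kcal/mol.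

Does enthalpy move it again? Here the step shows a barrier of 38.6 kcal/mol in enthalpy above the reactant at its lowest located minimum at ωB97M-V/def2-TZVP//B3LYP-D3(BJ)/def2-SVP in the gas phase. Going from electronic energy to enthalpy at B3LYP-D3(BJ)/def2-SVP in the gas phase lowers the barrier, counted from the reactant at its lowest located minimum, by 2.1 kcal/mol.

And the free energy? For this kind of energy, the ring opening faces a barrier of 38.8 kcal/mol in free energy (harmonic, 1 atm) above the reactant at its lowest located minimum at ωB97M-V/def2-TZVP//B3LYP-D3(BJ)/def2-SVP in the gas phase. Going from electronic energy to free energy (harmonic, 1 atm) at B3LYP-D3(BJ)/def2-SVP in the gas phase lowers the barrier, counted from the reactant at its lowest located minimum, by 1.9 kcal/mol.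

How much weight do the low vibrational modes carry in that free energy? With their separate treatment, the step has a barrier of 38.7 kcal/mol in free energy (low modes after Grimme, 1 atm) above the reactant at its lowest located minimum at ωB97M-V/def2-TZVP//B3LYP-D3(BJ)/def2-SVP in the gas phase. Going from electronic energy to free energy (low modes after Grimme, 1 atm) at B3LYP-D3(BJ)/def2-SVP in the gas phase lowers the barrier, counted from the reactant at its lowest located minimum, by 2.0 kcal/mol.

The standard state of a free energy for a dissolved species is the agreed reference concentration at which that species is counted, in place of an agreed reference pressure for a gas. What does this choice bring for the ring opening? The calculation arrives at a barrier of 38.8 kcal/mol in free energy (harmonic, 1 M) above the reactant at its lowest located minimum at ωB97M-V/def2-TZVP//B3LYP-D3(BJ)/def2-SVP in the gas phase. With the separate treatment of the low modes, the same step has a barrier of 38.7 kcal/mol in free energy (low modes after Grimme, 1 M) above the reactant at its lowest located minimum at ωB97M-V/def2-TZVP//B3LYP-D3(BJ)/def2-SVP in the gas phase.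

From where does the count start? A starting point of its own lies on the path itself, and from it the ring opening has a barrier of 40.7 kcal/mol in electronic energy above the minimum at the reactant end of the path at ωB97M-V/def2-TZVP//B3LYP-D3(BJ)/def2-SVP in the gas phase.

Where does the step lead? The ring opening has a reaction energy in electronic energy between the minima at the two ends of the path at B3LYP-D3(BJ)/def2-SVP in the gas phase that comes to -2.0 kcal/mol. The step has a reaction energy in electronic energy between the minima at the two ends of the path at ωB97M-V/def2-TZVP//B3LYP-D3(BJ)/def2-SVP in the gas phase that comes to 2.8 kcal/mol.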